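I start at the reactant end and write the step down: `C[C@H:8]1[CH:7]=[C:3]([N+](=O)[O-])[O:9]1>>C/[CH:8]=[CH:7]/[C:3]([N+](=O)[O-])=[O:9]`. I read the left side. The reactant holds a four-membered ring of three carbons and one oxygen. C3 and C7 share the ring's double bond. O9 joins C3 to C8. C8 carries the methyl group and one hydrogen, C7 carries one hydrogen, and C3 carries the nitro group, with its positive nitrogen and its negative oxygen. C8 is a stereocentre on this side.

Now the right side. The ring is gone. An open chain runs from the methyl group through C8 and C7 to C3. O9 now hangs on C3 alone, and the nitro group is still on C3. The double bond between C7 and C8 is drawn trans. Both sides hold the same atoms, so this is one molecule rearranging, with no partner.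

I list what must change. O9-C8 breaks. O9-C3 rises to a double bond. C7-C8 rises to a double bond. C3-C7 drops to a single bond. That makes one bond broken and three bonds that change order, and no new pair of atoms is joined. I hold to that list and go on.

As drawn, from left to right, this step is a four-electron ring opening of a 2H-oxete.

Three questions stand open. Where on the path does the transition state lie? How high is the barrier? In how many stages do the bonds change?

I need two conventions in hand. Barriers are counted from the minimum at the reactant end of the path; unless something else is named they are given in electronic energy, in the gas phase, at B3LYP-D3(BJ)/def2-SVP. Also, by bond order is meant the Wiberg bond order in the IAO basis.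

Now I walk the path. The bond I watch is O9-C8, the one that breaks. 1% into the stretch of the path in which the bonds change, the electronic energy at B3LYP-D3(BJ)/def2-SVP in the gas phase stands at 7.2 kcal/mol above the minimum at the reactant end of the path; O9-C8 is 1.60 Å long (bond order 0.83).

I move on to the top of the climb. The transition state lies at 55% of the stretch of the path in which the bonds change. Judged by how far the bond changes have come, the transition state is central.

Next, the height. The climb comes out as a 19.9 kcal/mol barrier in electronic energy above the minimum at the reactant end of the path at B3LYP-D3(BJ)/def2-SVP in the gas phase. Beside it stands a 22.7 kcal/mol barrier in electronic energy above the minimum at the reactant end of the path at ωB97M-V/def2-TZVP//B3LYP-D3(BJ)/def2-SVP in the gas phase.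

Now the stages. Along the path the bonds change in one stage.

One more look at O9-C8: which place on the stretch marks the middle of its change? O9-C8 is half changed at 56% of the stretch of the path in which the bonds change.

I go past the top and return to the same bond. 76% into the stretch of the path in which the bonds change, the electronic energy at B3LYP-D3(BJ)/def2-SVP in the gas phase stands at 16.1 kcal/mol above the minimum at the reactant end of the path; O9-C8 is 2.15 Å long (bond order 0.25). At 76% of that stretch the path is not yet at its end: the energy there lies 50.8 kcal/mol above the minimum at the product end of the path. The calculation gives a -34.7 kcal/mol reaction energy in electronic energy between the minima at the two ends of the path at B3LYP-D3(BJ)/def2-SVP in the gas phase.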